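In `O=[S:8]1CCC1.C[C:2](=[O:4])[O:6][OH:3]>>O=[S:8]1(=[O:3])CCC1.C[C:2]([OH:4])=[O:6]`, the bonds to be made are S8-O3 and H3-O4, and the bonds to be broken are O3-H3 and O3-O6. The step drawn here, read from left to right, is an oxidation of a sulfoxide to a sulfone by a peracid. The barrier is computed for the neutral sulfoxide and the neutral peracid in the gas phase, so it gives no rate, and this step alone does not show how a sulfoxide compares with its sulfide. The sulfoxide `O=[S:8]1CCC1` is a four-membered ring of S8 and three methylene carbons; S8 bears two ring carbons and one doubly bonded oxygen outside the ring. The peracid `C[C:2](=[O:4])[O:6][OH:3]` is peracetic acid: C2 bears a methyl group, a double bond to O4 and a single bond to O6, and the chain runs on from O6 to O3, the terminal oxygen, which bears H3. The oxygen that S8 receives is this terminal one, and the hydrogen that O4 receives is the one on O3. At C2, C2-O4 drops to a single bond and O6-C2 rises to a double bond. In the sulfone `O=[S:8]1(=[O:3])CCC1`, S8 bears two doubly bonded oxygens, and in the acid `C[C:2](=[O:6])[OH:4]`, O4 bears the former H3 and O6 is the carbonyl oxygen. Barriers from the separated molecules, in electronic energy, in the gas phase, on geometries optimised at B3LYP-D3(BJ)/def2-SVP. This step's barrier is 6.3 kcal/mol at B3LYP-D3(BJ)/def2-SVP and 18.7 kcal/mol at ωB97M-V/def2-TZVP: it moves by +12.4 kcal/mol. The class's own record, 44 steps computed alike: a median move of +11.9 kcal/mol, eight of ten from +11.0 kcal/mol to +13.0 kcal/mol: this step lies inside that span. The barrier at B3LYP-D3(BJ)/def2-SVP with the class's median added came within 1.1 kcal/mol of the barrier at ωB97M-V/def2-TZVP in eight of ten or more of these steps: allow for as much on a next step of the class. If nothing is added, this step's barrier at B3LYP-D3(BJ)/def2-SVP is 12.4 kcal/mol off the one at ωB97M-V/def2-TZVP; once the median is added the distance is 0.5 kcal/mol (the sum: 18.2 kcal/mol): within the allowance. This step is one of the 44 steps counted.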